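The bonds to be made and broken are labelled in `[H]/N=C(\C)[N@H+:4]([O-:2])[CH:9]=C>>[H]/N=C(\C)[NH:4][O:2][CH:9]=C`: C9-O2 forms and N4-C9 breaks. In this step, as in every member of its class, a carbon-oxygen bond forms and a carbon-nitrogen bond breaks; the members are steps that start from one molecule, all from a public data set and recomputed here. Membership goes by the changing bonds and by which of them share an atom, not by what else the molecule bears; the largest member has 10 non-hydrogen atoms. The reactant is neutral overall and carries two formal charges, a plus on N4 and a minus on O2. N4 has four neighbours: O2, one hydrogen, C9 and a carbon that bears a methyl group and a double bond to an imine nitrogen, which has a hydrogen of its own. O2 has N4 as its single neighbour. C9 is the inner carbon of a vinyl group: it bears one hydrogen and a double bond to a terminal methylene carbon. With four different groups on it, N4 is a stereocentre as drawn. O2 and C9 are both bonded to N4 and have no bond to each other, and the two changing bonds share C9. C9 is the atom that changes partner: N4 on one side of the arrow, O2 on the other. The product has the new C9-O2 bond and no formal charges: O2 now bears N4 and C9, N4 bears O2, one hydrogen and the imine carbon, and the vinyl group stands on oxygen. One level throughout, B3LYP-D3(BJ)/def2-SVP, geometries and harmonic frequencies included; 298.15 K, an ideal gas at 1 atm; in this class one molecule passes through the saddle point; each barrier is taken from the minimum at the reactant end of the path. A free energy of activation holds more than the electronic barrier: the changes in zero-point energy and thermal enthalpy, and the entropy change times minus the temperature. The electronic barrier of this step, 30.8 kcal/mol, becomes 30.0 kcal/mol in free energy: the correction amounts to -0.8 kcal/mol. The class is counted over 137 steps: their median correction is -2.3 kcal/mol, and four in five of them fall between -3.4 kcal/mol and -0.6 kcal/mol; the step told here lies inside that range. An estimate for a further step of the class: its electronic barrier with 2.3 kcal/mol taken off, give or take 1.7 kcal/mol; at least four counted steps in five bear that out. The rule's answer for this step is 28.5 kcal/mol, the calculated barrier 30.0 kcal/mol; they part by 1.5 kcal/mol: inside the margin.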